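`C/[CH:6]=[CH:8]/[CH:1]=[CH2:9].O=C[C:3](Br)=[CH2:4]`

Notes to self, on what "the barrier" means for this cycloaddition. The bonds change in a ring of six atoms: C9, C1, C8 and C6 come from `C=C/C=C/C`, C3 and C4 come from `C=C(Br)C=O`. The labelled reaction is `C/[CH:6]=[CH:8]/[CH:1]=[CH2:9].O=C[C:3](Br)=[CH2:4]>>C[C@H:6]1[CH:8]=[CH:1][CH2:9][CH2:4][C@:3]1(Br)C=O`. Two bonds form: C9-C4 is a new bond and C6-C3 is a new bond. Inside the four-carbon unit, C9-C1 drops to a single bond, C8-C6 drops to a single bond, and C1-C8 rises to a double bond. In the other molecule C4-C3 drops to a single bond. C6 carries the methyl group; C3 carries the bromine and the aldehyde group, so both become stereocentres in `C[C@H]1C=CCC[C@]1(Br)C=O`. The saddle point kept in these notes is the exo one, with the aldehyde carbonyl group s-cis to the C4-C3 double bond.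

That is one saddle point. How high does it lie, and above what? Does the figure depend on where the count starts? What do other levels give on the same geometries? What do the solvent models do to it?

Convention before any energy: barriers are counted from the separated molecules; unless something else is named they are given in electronic energy, in the gas phase, at ωB97M-V/def2-TZVP//B3LYP-D3(BJ)/def2-SVP. With that zero, the calculation gives a barrier of 15.6 kcal/mol in electronic energy above the separated molecules at ωB97M-V/def2-TZVP//B3LYP-D3(BJ)/def2-SVP in the gas phase.

Now the starting point of the count. The two molecules also form a complex ahead of the saddle point, and from there the same saddle point shows a barrier of 17.6 kcal/mol in electronic energy above the complex of the two partners at ωB97M-V/def2-TZVP//B3LYP-D3(BJ)/def2-SVP in the gas phase. How far apart do the two zeros lie at the level of the geometry itself? There, counted from the complex of the two partners the barrier in electronic energy at B3LYP-D3(BJ)/def2-SVP in the gas phase is 4.0 kcal/mol higher than counted from the separated molecules. The depth of the complex is no sharp number here: in a double-zeta basis close partners borrow each other's basis functions, and that lowers both the complex and the transition state by a few kcal/mol against the separated molecules.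

Next the level of theory, geometries untouched. Side by side, the barrier in electronic energy above the separated molecules in the gas phase, always with the saddle point and the minima on both sides as optimised at B3LYP-D3(BJ)/def2-SVP, comes to 7.7 kcal/mol at B3LYP-D3(BJ)/def2-SVP, 17.4 kcal/mol at B3LYP/6-31G(d), 7.0 kcal/mol at B3LYP-D3(BJ)/6-31G(d), 14.5 kcal/mol at M06-2X/def2-TZVP and 15.6 kcal/mol at ωB97M-V/def2-TZVP. Each can also be set against the geometry's own level. For the variant with the other double-zeta basis, in electronic energy in the gas phase, the change from B3LYP-D3(BJ)/def2-SVP to B3LYP-D3(BJ)/6-31G(d)//B3LYP-D3(BJ)/def2-SVP moves the barrier, counted from the separated molecules, by 0.7 kcal/mol, which counts as about the same. For the entry that stands apart from it in the functional's name, in electronic energy in the gas phase, the change from B3LYP-D3(BJ)/def2-SVP to B3LYP/6-31G(d)//B3LYP-D3(BJ)/def2-SVP raises the barrier, counted from the separated molecules, by 9.7 kcal/mol. For one of the triple-zeta entries, in electronic energy in the gas phase, the change from B3LYP-D3(BJ)/def2-SVP to M06-2X/def2-TZVP//B3LYP-D3(BJ)/def2-SVP raises the barrier, counted from the separated molecules, by 6.8 kcal/mol. Always write zero and level next to any barrier I quote for this step.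

Solvent models close the notes. For toluene in the first model, going from the gas phase to a conductor-like polarizable continuum model of toluene at B3LYP-D3(BJ)/def2-SVP, in electronic energy, moves the barrier, counted from the separated molecules, by 0.5 kcal/mol, which counts as about the same. For toluene in the second model, going from the gas phase to the SMD (solvation model based on density) continuum model of toluene at B3LYP-D3(BJ)/def2-SVP, in electronic energy, moves the barrier, counted from the separated molecules, by 0.4 kcal/mol, which counts as about the same. For acetonitrile, going from the gas phase to the SMD (solvation model based on density) continuum model of acetonitrile at B3LYP-D3(BJ)/def2-SVP, in electronic energy, moves the barrier, counted from the separated molecules, by 0.8 kcal/mol, which counts as about the same.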